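`N#Cc1ccc([C@:7]23O[C@H:3]([CH:5]=[CH:4]2)[C:9](C(F)(F)F)=[C:8]3C(F)(F)F)cc1`

Which bonds change in the step below, how high is its barrier, and what is to be allowed for on a next step of its class? As drawn, a phenyl ring with a para cyano group sits on C7, a trifluoromethyl group sits on each of C8 and C9, and C3, C4 and C5 each carry one hydrogen: `N#Cc1ccc([C@:7]23O[C@H:3]([CH:5]=[CH:4]2)[C:9](C(F)(F)F)=[C:8]3C(F)(F)F)cc1>>N#Cc1ccc(-[c:7]2o[cH:3][c:9](C(F)(F)F)[c:8]2C(F)(F)F)cc1.[CH:4]#[CH:5]`.

The step drawn here, read from left to right, is a retro-Diels-Alder loss of an alkyne from a 7-oxanorbornadiene to a furan.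

The reactant is a bicyclic ether with C7 and C3 as its two bridgehead carbons. Three bridges link them: the ring oxygen, the two-carbon bridge of C4 and C5, and the two-carbon bridge of C8 and C9. Each two-carbon bridge holds a double bond. C4 is bonded to C7 and C5 is bonded to C3, while C8 is bonded to C7 and C9 is bonded to C3. Both bridgeheads are saturated carbons with four single bonds, and both are bonded to the ring oxygen. A six-membered carbon ring runs through C7, C4, C5, C3, C9 and C8, and the oxygen spans it.

Two bonds break: C7-C4 and C3-C5. Both join a bridgehead to the unsubstituted bridge. No bond forms between atoms that were apart in the reactant. C5-C4 goes from a double bond to a triple bond, and these two carbons leave as acetylene. C7-C8 rises to a double bond, C9-C3 rises to a double bond, and C8-C9 drops to a single bond. What is new in the other product is a furan ring of the oxygen, C7, C8, C9 and C3, in which C7 bears the cyanophenyl group, C8 and C9 bear the trifluoromethyl groups, and C3 bears its hydrogen.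

Electronic energies in the gas phase, barriers from the reactant at its lowest located minimum; both levels on geometries from B3LYP-D3(BJ)/def2-SVP.

-0.1 kcal/mol: by so much this step's barrier moves from B3LYP/def2-SVP, 34.9 kcal/mol, to B3LYP-D3(BJ)/def2-SVP, 34.8 kcal/mol.

Among the 153 steps of its class computed alike the median move is -0.1 kcal/mol; between -0.5 kcal/mol and +0.7 kcal/mol lie eight of ten: this step lies inside that span.

The class's median move, -0.1 kcal/mol, is small: what counts on a next step of this class computed alike is the allowance: the barrier at B3LYP/def2-SVP with the median added came within 0.8 kcal/mol of the barrier at B3LYP-D3(BJ)/def2-SVP in eight of ten or more of these steps.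

Tried on this step: 34.8 kcal/mol expected, 34.8 kcal/mol found at B3LYP-D3(BJ)/def2-SVP: off by 0.0 kcal/mol, inside the allowance.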